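Both paths start from the same two molecules, `Br[C:2]#[N+:5][O-:8]` and `C[C:7](C)=[CH:1]c1ccccc1`. I look at the bromine compound now. Its chain runs from bromine through C2 and N5 to O8, with a formal plus on N5 and a formal minus on O8. C2 and O8 are the two atoms that take on new partners. In the other molecule a double bond joins C1 and C7. C1 carries the phenyl ring and one hydrogen. C7 carries two methyl groups. Each of the two chain atoms bonds to one alkene carbon, and a five-membered ring closes. That much is common ground. On either path two bonds form in the same step. C7-C1 drops to a single bond. C2-N5 is drawn triple in the reactant and double in the product.

The fork lies in the pairing. One pairing joins C2 to C7 and O8 to C1. I call it the methyl-bearing carbon at carbon path: `Br[C:2]#[N+:5][O-:8].C[C:7](C)=[CH:1]c1ccccc1>>C[C:7]1(C)[C:2](Br)=[N:5][O:8][C@H:1]1c1ccccc1`. It gives `C[C:7]1(C)[C:2](Br)=[N:5][O:8][C@H:1]1c1ccccc1`, where C7 is bonded to C2 and to C1, and C1 to O8. The other pairing joins C2 to C1 and O8 to C7. That is the methyl-bearing carbon at oxygen path: `Br[C:2]#[N+:5][O-:8].C[C:7](C)=[CH:1]c1ccccc1>>C[C:7]1(C)[O:8][N:5]=[C:2](Br)[C@H:1]1c1ccccc1`. It gives `C[C:7]1(C)[O:8][N:5]=[C:2](Br)[C@H:1]1c1ccccc1`, where C7 is bonded to O8 and to C1, and C1 to C2. The ring atoms are the same, in another sequence.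

Three questions stand open. How far have the new bonds come at each transition state? How high is each barrier? What sets the two transition states apart?

I start with the bonds. By bond order is meant the Wiberg bond order in the IAO basis, by charge the IAO charge, at B3LYP-D3(BJ)/def2-SVP. I take the pairing of C2 with C7 now. Its reacting atoms form a ring of five atoms at the saddle point. C2-C7 stands at 26% of its change in bond order at the transition state of the methyl-bearing carbon at carbon path, and O8-C1 stands at 18% of its change in bond order. Then I turn to the pairing of C2 with C1, again with a ring of five atoms. C2-C1 stands at 25% of its change in bond order at the transition state of the methyl-bearing carbon at oxygen path, and O8-C7 stands at 19% of its change in bond order. Where on the way do these two saddle points stand? The transition state is early in both paths.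

Now the heights. The level is ωB97M-V/def2-TZVP//B3LYP-D3(BJ)/def2-SVP in the gas phase and the energies are given in electronic energy, unless something else is named; a barrier is counted from the separated molecules. I set the two barriers side by side. Going from the methyl-bearing carbon at carbon path to the methyl-bearing carbon at oxygen path lowers the barrier in electronic energy above the separated molecules at ωB97M-V/def2-TZVP//B3LYP-D3(BJ)/def2-SVP in the gas phase by 3.4 kcal/mol, from 12.7 kcal/mol to 9.3 kcal/mol. I settle the fork here: the methyl-bearing carbon at oxygen path is favoured over the methyl-bearing carbon at carbon path, of the paths computed.

What sets the two saddle points apart? I begin with the atoms of the chain. C2 has a different partner on each path. The charge on C2 at the transition state of the methyl-bearing carbon at carbon path, -0.15 e, is more negative than that at the transition state of the methyl-bearing carbon at oxygen path, -0.12 e. O8 comes next. The charge on O8 at the transition state of the methyl-bearing carbon at oxygen path, -0.34 e, is more negative than that at the transition state of the methyl-bearing carbon at carbon path, -0.30 e. Then I go to the alkene carbons. The calculation has 0.03 e on C7 at the transition state of the methyl-bearing carbon at carbon path and -0.12 e on C1. Across the fork they carry 0.08 e on C7 at the transition state of the methyl-bearing carbon at oxygen path and -0.17 e on C1.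

What about the two products? The reaction energy in electronic energy between the separate, relaxed molecules of the two sides at ωB97M-V/def2-TZVP//B3LYP-D3(BJ)/def2-SVP in the gas phase on the methyl-bearing carbon at oxygen path, -60.8 kcal/mol, is lower than that on the methyl-bearing carbon at carbon path, -58.5 kcal/mol. I take one last look at the barriers, this time from the geometry calculation. The barrier in electronic energy above the separated molecules at B3LYP-D3(BJ)/def2-SVP in the gas phase on the methyl-bearing carbon at carbon path, 6.7 kcal/mol, is higher than that on the methyl-bearing carbon at oxygen path, 4.3 kcal/mol.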